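Structures, then. The step in front of me is `[CH2:3]=[NH+:5][CH2-:9].CCO[C:2](C)=[CH2:1]>>CCO[C@:2]1(C)[CH2:9][NH:5][CH2:3][CH2:1]1`. I read the alkene side. C2 carries an ethoxy group and a methyl group, and a double bond joins it to C1. C1 is a plain methylene end. Now the other partner. N5 holds one hydrogen and stands between two methylene carbons, C3 and C9. N5 bears the formal plus charge. C9 bears the formal minus charge. A double bond joins C3 to N5, and a single bond joins C9 to N5.

The step drawn here, read from left to right, is a 1,3-dipolar cycloaddition of an azomethine ylide to an alkene.

Now the bookkeeping. The drawn product pairs C3 with C1 and C9 with C2. Two bonds form, C3-C1 and C9-C2. C3-N5 drops to a single bond. C1-C2 drops to a single bond. The product ring has five atoms: C2, C9, N5, C3 and C1. In the product, C2 carries four different groups. N5 keeps its hydrogen, and the formal charges on N5 and C9 are gone. The transition state I follow is exo, with the methyl group as the reference group.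

I read the path from the reactant end, and I need two conventions for that. Barriers are counted from the complex of the two partners; unless something else is named they are given in electronic energy, in the gas phase, at B3LYP-D3(BJ)/def2-SVP. Bond orders are Wiberg bond orders in the IAO basis. I look at the pairs C3, C1 and C9, C2. 3% into the stretch of the path in which the bonds change, the electronic energy at B3LYP-D3(BJ)/def2-SVP in the gas phase stands at 8.2 kcal/mol above the complex of the two partners; C3-C1 is 2.93 Å long (bond order 0.05), C9-C2 is 2.85 Å long (0.05).

Where does the transition state lie? The transition state comes at 41% of the stretch of the path in which the bonds change. How high is it? The path has a barrier in electronic energy above the complex of the two partners at B3LYP-D3(BJ)/def2-SVP in the gas phase that comes to 12.3 kcal/mol. Right beside it stands a barrier in electronic energy above the complex of the two partners at ωB97M-V/def2-TZVP//B3LYP-D3(BJ)/def2-SVP in the gas phase that comes to 11.8 kcal/mol. How far have the bond changes come at that saddle point? Judged by how far the bond changes have come at the transition state, 27% on average (under 40% early, over 60% late), the transition state is early; the per cent of the stretch says where it lies on the way, which is another measure. As for the profile, the path has a single stage.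

Now back to C3-C1 and C9-C2. 100% into the stretch of the path in which the bonds change, the electronic energy at B3LYP-D3(BJ)/def2-SVP in the gas phase stands at 40.7 kcal/mol below the complex of the two partners; C3-C1 is 1.76 Å long (bond order 0.93), C9-C2 is 1.65 Å long (0.91).

The point at 100% of that stretch is not the path's end: its energy stands 11.4 kcal/mol above the minimum at the product end of the path. The step has a -52.1 kcal/mol reaction energy in electronic energy between the minima at the two ends of the path at B3LYP-D3(BJ)/def2-SVP in the gas phase. This step's reaction energy is better taken from ωB97M-V/def2-TZVP, which on the same geometries gives -62.2 kcal/mol.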